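Start at the reacting atoms: the sulfur carries an ethyl group and a hydrogen, and the silicon bonded to it carries two hydrogens. As drawn: `CC[S@H+:3][SiH2-:8]>>CC[S:3][SiH3:8]`. The step drawn here, read from left to right, is a shift of a hydrogen from sulfur to silicon in the Lewis adduct of a silylene with a single thiol molecule, the second half of the insertion into the S-H bond, computed in the gas phase. In the reactant, S3 has three bonds, to the ethyl carbon, to H3 and to Si8, and bears the formal positive charge. Si8 also has three bonds, to S3 and to its two unnamed hydrogens, and bears the formal negative charge. H3 stands on S3, one bond away from Si8. The S3-H3 bond breaks and the Si8-H3 bond forms. The product has no formal charges: Si8 bears three hydrogens, and S3 bears the ethyl group and Si8. Geometries from B3LYP-D3(BJ)/def2-SVP; on them electronic energies in the gas phase, barriers from the reactant at its lowest located minimum. Between B3LYP/def2-SVP and B3LYP-D3(BJ)/def2-SVP this step's barrier moves by +0.9 kcal/mol: from 15.0 kcal/mol to 15.9 kcal/mol. That move has a median of +0.7 kcal/mol in its class (141 steps computed alike) and runs from -0.7 kcal/mol to +2.0 kcal/mol in eight of ten: this step lies inside that span. The median move of the class, +0.7 kcal/mol, falls short of the allowance in size, so the allowance weighs more; take the barrier at B3LYP/def2-SVP of a next step computed alike and add the median of its class; the barrier at B3LYP-D3(BJ)/def2-SVP should lie within 1.4 kcal/mol of that: eight of ten or more of the steps counted came within the allowance. This step's own barriers, 15.0 kcal/mol at B3LYP/def2-SVP and 15.9 kcal/mol at B3LYP-D3(BJ)/def2-SVP, differ by 0.9 kcal/mol; once the median is added the distance is 0.2 kcal/mol (the sum: 15.7 kcal/mol): within the allowance. The 141 steps counted include this step.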